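`N#C[C:1]([CH:8]=[CH2:2])=[CH2:4].N#C[C:7]#[C:6]C#N>>N#C[C:1]1=[CH:8][CH2:2][C:7](C#N)=[C:6](C#N)[CH2:4]1`

`C[C:1]([CH:8]=[CH2:2])=[CH2:4].N#C[C:7]#[C:6]C#N>>C[C:1]1=[CH:8][CH2:2][C:7](C#N)=[C:6](C#N)[CH2:4]1`

The two reactions drawn here belong to one class: read from left to right, each is a Diels-Alder reaction with an alkyne as the dienophile.

Both reactions use the same alkyne: C6 and C7 are joined by the triple bond, and each carries a cyano group. Both also use the same four-carbon diene chain, running C2, C8, C1, C4, with C2-C8 and C1-C4 drawn as double bonds and C8-C1 as a single bond. C2 and C4 are the methylene ends, and C8 carries one hydrogen. Two bonds form, C2-C7 and C4-C6, and no bond breaks. C2-C8 and C1-C4 each drop to a single bond, C8-C1 rises to a double bond, and C7-C6 drops to a double bond. The one group that is changed sits on C1: the cyano member has a cyano group there, the methyl member a methyl group. C1 forms no new bond itself. It is an inner carbon of the diene and stands directly next to C4, which gains the new bond to C6. C2, the other end, is reached from C1 through C8. Each product is a ring of six carbons, C1, C8, C2, C7, C6 and C4, with double bonds at C8-C1 and C7-C6 and methylene groups at C2 and C4. C6 and C7 keep their cyano groups, and C1 keeps the group it started with.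

The kind of energy and the medium stay the same throughout: electronic energy, in the gas phase; which barrier is the lower is said only for gaps over 1.0 kcal/mol; the geometries come from B3LYP-D3(BJ)/def2-SVP for both levels; the zero of both barriers is the separated molecules.

At B3LYP/def2-SVP the calculation gives 22.0 kcal/mol for the cyano member and 19.0 kcal/mol for the methyl member; between the two lies a gap of 3.0 kcal/mol, the methyl member being the lower.

For the cyano member the barrier at B3LYP-D3(BJ)/def2-SVP is 13.8 kcal/mol, for the methyl member it is 10.8 kcal/mol: the methyl member has the lower barrier, by 3.0 kcal/mol.

The change from B3LYP/def2-SVP to B3LYP-D3(BJ)/def2-SVP moves the cyano member's barrier by -8.2 kcal/mol and the methyl member's by -8.2 kcal/mol: taken as the methyl member's barrier less the cyano member's, the gap is -3.0 kcal/mol before the change and after, the same to the tenth.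

Across 67 counted pairs of 89 reactions in this class, the median size of a barrier's move is 8.7 kcal/mol, that of a gap's move 0.3 kcal/mol; 0.9 kcal/mol or less is the move of eight gaps in ten; of the 44 pairs whose gap is called at B3LYP/def2-SVP, the order at B3LYP-D3(BJ)/def2-SVP is the same in 41, the reverse in none and too close to call in 3; this pair is among those counted.

Where a further pair of the class comes in, the gap at B3LYP-D3(BJ)/def2-SVP is estimated as the gap at B3LYP/def2-SVP, plus or minus 0.9 kcal/mol in eight cases of ten; a single barrier is another matter: its median move, 8.7 kcal/mol, is at least twice the gap's, 0.3 kcal/mol; these numbers are on the change of level alone, not on how true either level is.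

This pair's gap moves by 0.0 kcal/mol, within the allowance of 0.9 kcal/mol; the pair's order holds: the methyl member has the lower barrier at B3LYP/def2-SVP and at B3LYP-D3(BJ)/def2-SVP.

How often such an estimate holds was counted on some computed cases of the class; for further cases it may hold less often.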